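The bonds to make in `COC(=O)[c:5]1[n:9][n:8][cH:4][n:6][n:7]1.COC[C:10]#[CH:11]>>COC[C:10]1=[CH:11][C@@H:4]2[N:8]=[N:9][C@@:5]1(C(=O)OC)[N:7]=[N:6]2` are C5-C10 and C4-C11. As drawn, from left to right, this step is a Diels-Alder reaction of an azine with an alkyne.

On the left stand two molecules. The azine is a six-membered ring of two carbons and four nitrogens, and its atoms run C5, N9, N8, C4, N6, N7 around the ring, which puts the two carbons opposite each other. C5 carries a methyl ester and C4 a hydrogen. The alkyne is a terminal one: C11 carries a hydrogen, and C10 carries a methoxymethyl group. On the right stands one molecule, a bicyclic compound with C4 and C5 as its two bridgeheads. Three bridges of two atoms each join those bridgeheads: N7-N6, N9-N8 and C10-C11. As drawn, the ester-bearing carbon C5 is bonded to the substituted alkyne carbon C10, and the hydrogen-bearing carbon C4 to the terminal carbon C11. Nothing is cut outright on the product side: the changes in the old ring are changes of bond order. The four carbon-nitrogen ring bonds, C5-N7, C5-N9, N6-C4 and N8-C4, each drop to a single bond. N7-N6 and N9-N8 each rise to a double bond. C10-C11, a triple bond in the alkyne, drops to a double bond. C4 and C5 are drawn as stereocentres in the product, each with its configuration given.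

For both reaction energies the reactant side's energy is taken off the product side's: a difference between the separate, relaxed molecules of the two sides; throughout this class two molecules become one; energies, geometries and harmonic frequencies alike come from B3LYP-D3(BJ)/def2-SVP, gas phase. This step has an electronic reaction energy of -47.6 kcal/mol; with zero-point energy it stands at -44.1 kcal/mol: a correction of +3.5 kcal/mol. The correction is a change in zero-point energy, the energy that every vibration keeps even at absolute zero: two molecules end as one, so free motion has turned into further vibrations, and the product side holds more zero-point energy. Across all classes, over 30,156 computed steps in which two molecules become one (none larger than 28 non-hydrogen atoms), the middle one of the corrections is +4.5 kcal/mol; four in five stay between +3.4 kcal/mol and +5.6 kcal/mol; for a step whose class is not counted, that gives the rule by the count of molecules: electronic reaction energy plus 4.5 kcal/mol, margin 1.1 kcal/mol. That count is mostly of cycloadditions, though, and a whole class of any kind can lie outside its margin. Taken by itself, this class has 182 counted steps with a median correction of +3.5 kcal/mol, and +3.0 kcal/mol to +3.9 kcal/mol holds four in five; the step told here stands inside that range. The reaction energy with zero-point energy of a further step of this class is estimated as its electronic reaction energy plus 3.5 kcal/mol, the margin being 0.5 kcal/mol, and at least four in five of the counted corrections lie that near the median; a margin here is on the correction alone, not on the reaction energy's own accuracy. On this step, by the count of molecules alone, -47.6 kcal/mol plus 4.5 kcal/mol gives -43.1 kcal/mol, which lies 1.0 kcal/mol from the computed -44.1 kcal/mol: inside the count's margin of 1.1 kcal/mol. The class's rule on this step: -47.6 kcal/mol plus 3.5 kcal/mol gives -44.1 kcal/mol, which is the computed value to the tenth; here the class's rule comes nearer.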